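Student: How does this ring come apart, and how high is the climb?

Tutor: Let us begin at the reactant end of the path, with the reaction as drawn: `C[N:6]1[C:9](=[O:4])[C:1](=[O:5])[C:7](Cl)=[C:8]1c1ccco1>>C/[N:6]=[C:8](\c1ccco1)[C:7](Cl)=[C:1]=[O:5].[C-:9]#[O+:4]`. As drawn, from left to right, this step is a loss of carbon monoxide from a pyrrole-2,3-dione to an imidoylketene. Take the left side slowly. The reactant `C[N:6]1[C:9](=[O:4])[C:1](=[O:5])[C:7](Cl)=[C:8]1c1ccco1` is built on a five-membered ring. Going round it, N6 bears a methyl group, C9 bears O4 as a carbonyl oxygen, C1 bears O5 in the same way, C7 bears the chlorine and C8 bears the furan ring. C7 and C8 share the one carbon-carbon double bond of the ring.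

Now the right side. There the ring is gone, and two molecules stand in its place. One is `C/[N:6]=[C:8](/[C:7](Cl)=[C:1]=[O:5])c1ccco1`, an open chain in which N6 is doubly bonded to C8, and C1 is doubly bonded to both C7 and O5. The other is `[C-:9]#[O+:4]`, carbon monoxide, made of C9 and O4 alone. Compare the two sides atom by atom. C9 has parted from both of its ring neighbours, so two bonds break: N6-C9 and C9-C1. The methyl group stays on N6, the chlorine on C7, the furan ring on C8. Around the remaining ring atoms the drawing shifts as well: N6-C8 rises to a double bond, C1-C7 rises to a double bond, and C7-C8 drops to a single bond, while in the departing carbon monoxide C9-O4 rises to a triple bond.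

Two conventions hold from here on. Here the level is B3LYP-D3(BJ)/def2-SVP in the gas phase, energies are told in electronic energy and a barrier is measured from the minimum at the reactant end of the path, save where something else is named. By bond order is meant the Wiberg bond order in the IAO basis.

The two bonds to watch are N6-C9 and C9-C1, and the point at 1% of the stretch of the path in which the bonds change has an electronic energy at B3LYP-D3(BJ)/def2-SVP in the gas phase of 12.3 kcal/mol above the minimum at the reactant end of the path, with 1.42 Å for N6-C9 (bond order 1.08), 1.70 Å for C9-C1 (0.79).

Where does the transition state lie? The transition state lies at 62% of the stretch of the path in which the bonds change. How high is that climb? The calculation gives a barrier of 53.9 kcal/mol at B3LYP-D3(BJ)/def2-SVP in the gas phase, in electronic energy, above the minimum at the reactant end of the path. Beside it stands a barrier of 49.2 kcal/mol at ωB97M-V/def2-TZVP//B3LYP-D3(BJ)/def2-SVP in the gas phase, in electronic energy, above the minimum at the reactant end of the path. The path runs in one stage. How far have the two breaking bonds come at the transition state? Early or late is judged here by the bond orders: on average the two breaking bonds have come 78% of their way at the transition state (early under 40%, late over 60%), which makes it late; the place on the way, in per cent of the stretch, is a second measure.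

At C9, the atom that carries O4, the point at 76% of the stretch of the path in which the bonds change has an electronic energy at B3LYP-D3(BJ)/def2-SVP in the gas phase of 53.1 kcal/mol above the minimum at the reactant end of the path, with 2.32 Å for N6-C9 (bond order 0.18), 2.50 Å for C9-C1 (0.10). From the point at 76% of that stretch the energy has 6.7 kcal/mol yet to fall to the minimum at the product end of the path. The calculation finds a reaction energy of 46.4 kcal/mol at B3LYP-D3(BJ)/def2-SVP in the gas phase, in electronic energy, between the minima at the two ends of the path. This step's reaction energy is better taken from ωB97M-V/def2-TZVP, which on the same geometries gives +36.2 kcal/mol.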